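Start with the drawing and the groups on or next to the reacting atoms: `C/[N+:1]([CH2-:4])=[CH:8]/[C:9](C)=O.CN(C)[CH:2]=[CH2:6]>>CN(C)[C@H:2]1[CH2:4][N:1](C)[C@@H:8]([C:9](C)=O)[CH2:6]1`. The step drawn here, read from left to right, is a 1,3-dipolar cycloaddition of an azomethine ylide to an alkene. In the ylide `[CH2-:4]/[N+:1](C)=[CH:8]\[C:9](C)=O`, the three-atom unit runs C4, N1, C8. C4 is a methylene end and carries the formal negative charge. N1, the middle atom, carries the formal positive charge and a methyl group. C8 bears one hydrogen and an acetyl group, attached through its carbonyl carbon C9, and that carbonyl sits right next to the reacting carbon. The alkene `[CH2:6]=[CH:2]N(C)C` has a dimethylamino group on C2, with the nitrogen bonded directly to that carbon and one hydrogen beside it, while C6 at the other end is a plain methylene. Two bonds form: C8-C6 joins the acetyl-bearing carbon of the ylide to the methylene end of the alkene, and C4-C2 joins the methylene end of the ylide to the amino-bearing carbon. C6-C2 and N1-C8 each drop to a single bond. The product `C[C:9](=O)[C@H:8]1[CH2:6][C@@H:2](N(C)C)[CH2:4][N:1]1C` is a five-membered ring with N1 as its one ring nitrogen, now a neutral amine nitrogen, and C2 and C8 are new stereocentres with the configurations drawn. The two barriers are taken from the separated molecules; one level serves throughout, B3LYP-D3(BJ)/def2-SVP, for geometries and harmonic frequencies too; free energies are for ideal gases at 1 atm each, 298.15 K; in this class two molecules meet at the saddle point. A free energy of activation holds more than the electronic barrier: the changes in zero-point energy and thermal enthalpy, and the entropy change times minus the temperature. On this step a correction of +14.9 kcal/mol links the electronic barrier, 6.5 kcal/mol, to the barrier in free energy, 21.4 kcal/mol. By itself the entropy term is +14.2 kcal/mol: two molecules that moved freely are one unit at the saddle point, and that motion is now vibration. 170 steps counted for the class: a median correction of +14.3 kcal/mol, four in five between +13.3 kcal/mol and +15.2 kcal/mol; this step's correction lies inside that range. The electronic barrier of a further step, raised by 14.3 kcal/mol, estimates the barrier in free energy; the margin, 1.0 kcal/mol, was enough for at least four in five counted steps. Applied here the rule yields 20.8 kcal/mol, the calculation 21.4 kcal/mol; that leaves 0.6 kcal/mol, which is inside the margin.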